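`C[C:5]1=[C:8](c2ccc(F)cc2)[CH2:9][C:1](=[O:7])[CH2:2]1`

Two bonds have to break, C9-C1 and C2-C1, and no new bond between separate atoms has to be made: `C[C:5]1=[C:8](c2ccc(F)cc2)[CH2:9][C:1](=[O:7])[CH2:2]1>>C[C:5]([C:8](c1ccc(F)cc1)=[CH2:9])=[CH2:2].[C-:1]#[O+:7]`. The step drawn here, read from left to right, is a cheletropic loss of carbon monoxide from a cyclic ketone to a diene. The reactant is a ketone with five ring atoms: C1 carries the carbonyl oxygen O7, C2 and C9 are the methylene carbons on either side of it, and C5 and C8 are joined by the ring's double bond. C5 carries a methyl group, and C8 carries a para-fluorophenyl group. C1 has carbon partners only in the two bonds that break, and it leaves with O7 as carbon monoxide, drawn with a triple bond, a negative formal charge on C1 and a positive one on O7. The other ring atoms open into a chain of four carbons, C2, C5, C8 and C9. C9-C8 rises to a double bond, C5-C2 rises to a double bond, and C8-C5 drops to a single bond. The diene has C2 and C9 as its two methylene ends. Every barrier here is an electronic energy at B3LYP-D3(BJ)/def2-SVP; as its zero a barrier has the reactant at its lowest located minimum; nothing was optimised in a solvent model: the gas-phase geometries are kept, and the energy in such a model is computed on them as they are. The barrier of this step is 56.2 kcal/mol in the gas phase, 58.7 kcal/mol in a conductor-like polarizable continuum model of acetonitrile: the change of medium shifts the barrier by +2.5 kcal/mol. Across the 453 steps counted in this class, the median shift of the barrier is +1.9 kcal/mol; eight of ten lie between +1.0 kcal/mol and +2.4 kcal/mol; this step belongs to those counted and lies above that span. As for a further step of this class, to get the barrier in the conductor-like model of acetonitrile, add 1.9 kcal/mol to the one in the gas phase; the margin that goes with the estimate is 0.9 kcal/mol, the span's greatest distance from the median; the margin is on the shift alone, not on how true the continuum model is. Taking this step as the case, 56.2 kcal/mol plus 1.9 kcal/mol is 58.1 kcal/mol, beside 58.7 kcal/mol computed in the conductor-like model of acetonitrile, a distance of 0.6 kcal/mol, inside the margin; had nothing been added, 2.5 kcal/mol would lie between the two; a step past the span's end nearer the median may still be inside the margin, which goes by the longer side.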